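Given `[N-:6]=[N+:8]=[O:2].Brc1ccc([C:7]#[CH:1])cc1>>Brc1ccc(-[c:7]2[n:6][n:8][o:2][cH:1]2)cc1`, the forecaster thought of a very reluctant reactant on the left, a linear chain of three atoms that would have to add across a carbon-carbon triple bond. As drawn, from left to right, this step is a 1,3-dipolar cycloaddition of nitrous oxide to an alkyne. Partner A is `[N-:6]=[N+:8]=[O:2]`, which bears O2, N6 and N8, and partner B is `[CH:1]#[C:7]c1ccc(Br)cc1`, which bears C1 and C7. As drawn, partner A is an open chain with N8 in the middle, bonded to N6 and to O2, with a formal negative charge on N6 and a formal positive charge on N8. Partner B carries a hydrogen on C1 and a para-bromophenyl ring on C7. The product contains a ring of five atoms, running from C7 through N6, N8, O2 and C1 back to C7, and the bromophenyl ring stays on C7. Two bonds form: N6-C7 and O2-C1.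

The forecaster reasoned that the two ends of partner A would differ sharply in character. The forecaster took N6 for the nucleophilic end and O2 for the electrophilic, hard end, but this polarity is probably mistaken, as in nitrous oxide the oxygen is usually the nucleophilic end and the terminal nitrogen the electrophilic one. The forecaster assumed that O2 would form its bond to carbon more reluctantly. The bromophenyl group on C7 should stabilize developing charge there. From these two ends the forecaster expected a clearly asynchronous transition state. N6-C7 should be well advanced at the saddle point. O2-C1 should lag behind it, with poorer overlap and, on the polarity the forecaster assumed, weaker donation from the oxygen end. The forecaster judged partner A to be poorly matched electronically. Partner A would also have to bend away from linearity. The forecaster concluded that this mismatch and this bending would raise the intrinsic barrier. The aryl group should trim it only slightly. The forecaster pictured the transition state as central, with bond formation partly developed.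

The calculation locates a saddle point on the path between these structures, with a single imaginary frequency of 485i cm-1. The path runs in one stage. The closed ring marks the end of the path: the product structure has N6-C7 measuring 1.38 Å at the product end of the path and O2-C1 measuring 1.33 Å. At the saddle point the nitrogen end of the new ring has N6-C7 measuring 2.08 Å at the transition state. The forecast of 2.08 Å for N6-C7 turned out exactly right, which counts as a hit. The oxygen end of the same ring shows O2-C1 measuring 2.10 Å. The forecast of 2.38 Å for O2-C1 turned out 0.28 Å too long. The motion across the saddle point involves both contacts: N6-C7 makes up 54% of the stretching of the two forming bonds in the imaginary mode, and O2-C1 makes up 46% of the stretching of the two forming bonds in the imaginary mode.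

Bond orders are Wiberg bond orders in the IAO basis and charges are IAO charges, at B3LYP-D3(BJ)/def2-SVP. The two contacts of the new ring carry a bond order of 0.35 for N6-C7 at the transition state and a bond order of 0.30 for O2-C1. Inside the two partners the drawn multiple bonds carry a bond order of 1.43 for O2-N8, a bond order of 2.14 for N8-N6 and a bond order of 2.42 for C1-C7. Counted between the two ends of the path, N6-C7 stands at 29% of its change in bond order, and O2-C1 stands at 25% of its change in bond order. On average the two forming bonds stand at 27% of their change in bond order. For the pair, N6-C7 and O2-C1 are about equally far along at the transition state, with a synchronicity of 0.92 at the transition state. The transition state is thus less asynchronous than the forecaster expected. The blind forecast that the transition state would be central does not hold: the saddle point is early.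

What remains is the energy of the step. Unless something else is named, an energy here is an electronic energy at ωB97X-D/def2-TZVP on geometries from B3LYP-D3(BJ)/def2-SVP in the gas phase and a barrier is counted from the separated molecules. The drawn reaction spans a -42.2 kcal/mol reaction energy at ωB97X-D/def2-TZVP//B3LYP-D3(BJ)/def2-SVP in the gas phase, in electronic energy, between the separate, relaxed molecules of the two sides. The frontier orbitals come next: partner A has the HOMO of partner A at -9.4 eV at B3LYP-D3(BJ)/def2-SVP and the LUMO of partner A at -0.5 eV at B3LYP-D3(BJ)/def2-SVP. Partner B has the HOMO of partner B at -6.5 eV at B3LYP-D3(BJ)/def2-SVP and the LUMO of partner B at -1.4 eV at B3LYP-D3(BJ)/def2-SVP. The gap from the HOMO of partner B to the LUMO of partner A at B3LYP-D3(BJ)/def2-SVP, 6.0 eV, is smaller than the gap from the HOMO of partner A to the LUMO of partner B at B3LYP-D3(BJ)/def2-SVP, 8.0 eV. Between the two partners, partner B has given up 0.08 e of charge at the transition state, and partner A has taken up 0.08 e of charge at the transition state. Each partner pays for taking up its transition-state shape. The electronic distortion energy of partner A at B3LYP-D3(BJ)/def2-SVP in the gas phase, 29.1 kcal/mol, is larger than that of partner B, 11.1 kcal/mol. Against this cost stands an electronic interaction energy of -15.7 kcal/mol between the two distorted partners at the transition state at B3LYP-D3(BJ)/def2-SVP in the gas phase. The 29.1 kcal/mol of electronic energy to distort partner A, the 11.1 kcal/mol of electronic energy to distort partner B and the electronic interaction energy of -15.7 kcal/mol between them add up to the barrier of 24.5 kcal/mol in electronic energy above the separated molecules at B3LYP-D3(BJ)/def2-SVP in the gas phase. The final figure for the climb is a 32.9 kcal/mol barrier at ωB97X-D/def2-TZVP//B3LYP-D3(BJ)/def2-SVP in the gas phase, in electronic energy, above the separated molecules. The blind forecast of 27.0 kcal/mol for the barrier in electronic energy above the separated molecules at ωB97X-D/def2-TZVP//B3LYP-D3(BJ)/def2-SVP in the gas phase turned out 5.9 kcal/mol too low.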